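Take the step as drawn, and read off what sits at its reacting atoms: `[CH:7]#[N+:1][NH-:2].Fc1ccc(C[C:4]#[CH:9])cc1>>Fc1ccc(C[c:4]2[cH:7][n:1][nH:2][cH:9]2)cc1`. The step drawn here, read from left to right, is a 1,3-dipolar cycloaddition of a nitrile imine to an alkyne. What do you find on the nitrile imine? Its three heavy atoms form a chain with hydrogen as the only substituent: C7 is a carbon bearing one hydrogen and triple-bonded to N1, N1 carries the positive formal charge, and N2 at the other end bears one hydrogen and the negative formal charge. And on the alkyne? C9 is its terminal carbon, with one hydrogen, while C4 bears a methylene group, and that methylene carries a benzene ring with a fluorine para to it. Which end meets which? Two bonds form: C7-C4 joins the nitrile imine's carbon to the alkyne carbon with the methylene group, and N2-C9 joins the nitrile imine's nitrogen to the terminal carbon. What is gone? No pair of atoms comes apart. C7-N1 and C4-C9 are drawn as triple bonds on the left and as ring bonds of the product on the right. You now have one neutral molecule, a pyrazole, whose five ring atoms run C4, C7, N1, N2, C9. Where does the fluorobenzyl group end up? On C4, the ring carbon between C7 and C9. The class is one in which two molecules become one; both reaction energies are taken between the separate, relaxed molecules of the two sides, the reactant side's energy being taken off the product side's; the level is B3LYP-D3(BJ)/def2-SVP in the gas phase, for geometries and harmonic frequencies too. This step's reaction energy is -109.1 kcal/mol in electronic energy and -102.0 kcal/mol with zero-point energy: a correction of +7.1 kcal/mol. Every vibration keeps some energy even at absolute zero, its zero-point energy; one molecule made from two has more vibrations than the two had together. For the 22,029 computed steps of whatever class in which two molecules become one, the largest with 28 non-hydrogen atoms, around a median of +4.5 kcal/mol, four in five of the corrections lie from +3.4 kcal/mol to +5.6 kcal/mol; a step of an unknown class can go by this: add 4.5 kcal/mol to its electronic reaction energy, give or take 1.1 kcal/mol. That count is mostly of cycloadditions, though, and a whole class of any kind can lie outside its margin. Narrowed to this class (384 counted steps) the median correction is +5.8 kcal/mol and four in five fall between +5.3 kcal/mol and +7.0 kcal/mol; this step lies over that range. To estimate the reaction energy with zero-point energy of a further step of this class, add 5.8 kcal/mol to its electronic reaction energy and allow 1.2 kcal/mol (how far that range reaches from its median); neither margin says how accurate a reaction energy is at this level: each measures the spread of the correction. Here the rule by the count of molecules yields -104.6 kcal/mol and the calculation -102.0 kcal/mol: a gap of 2.6 kcal/mol, outside that rule's margin of 1.1 kcal/mol. By the class's median, -109.1 kcal/mol plus 5.8 kcal/mol, the estimate for this step is -103.3 kcal/mol: a gap of 1.3 kcal/mol to the computed -102.0 kcal/mol, outside the class's margin of 1.2 kcal/mol; here the class's rule comes nearer.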